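What does it cost to break one ring bond in `O=[N+]([O-])c1ccc([C:2]2=[CH:9][C:4](=O)[C@@H:8]2F)cc1>>O=[N+]([O-])c1ccc(/[C:2]([CH:9]=[C:4]=O)=[CH:8]/F)cc1`?

As drawn, from left to right, this step is an electrocyclic ring opening of a cyclobutenone to a vinylketene.

Start with what the drawing shows. The ring of the reactant has four atoms: C2, C9, C4 and C8. C2 carries the nitrophenyl group, C4 the carbonyl oxygen and C8 the fluorine. One bond is drawn as breaking, C4-C8. On the product side, C4-C9 rises to a double bond, C2-C8 rises to a double bond, and C9-C2 drops to a single bond. That leaves several things to establish. How far has the breaking bond stretched at the saddle point? What has happened meanwhile to the three bonds around it? Does charge pile up on either end of the breaking bond?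

By bond order is meant the Wiberg bond order in the IAO basis, by charge the IAO charge, at B3LYP-D3(BJ)/def2-SVP.

The ring starts with C4-C8 at 1.57 Å at the reactant end of the path. Then comes C4-C8 at 2.10 Å at the transition state. The bond order of that same bond needs checking too, and the calculation has C4-C8 with a bond order of 0.41. C4-C8 has made 58% of its change in bond order. For the other three bonds, the saddle point carries C4-C9 with a bond order of 1.34, C2-C8 with a bond order of 1.27 and C9-C2 with a bond order of 1.34.

Now the two ends of the breaking bond. The reactant carries C4 with a charge of 0.35 e at the reactant end of the path and C8 with a charge of 0.12 e. Next to these stand C4 with a charge of 0.40 e at the transition state and C8 with a charge of 0.06 e.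

Where between the two ends of the path does the saddle point lie, and do the bonds change in a single sweep? The transition state is central, and along the path the bonds change in one stage.

That brings back the opening question: how high is the climb, and how much does the answer depend on the functional? The level is B3LYP-D3(BJ)/def2-TZVP//B3LYP-D3(BJ)/def2-SVP in the gas phase and the energies are given in electronic energy with zero-point energy, unless something else is named; a barrier is counted from the minimum at the reactant end of the path. The barrier in electronic energy with zero-point energy above the minimum at the reactant end of the path in the gas phase, always with the saddle point and the minima on both sides as optimised at B3LYP-D3(BJ)/def2-SVP, comes to 31.9 kcal/mol at B3LYP-D3(BJ)/def2-SVP, 33.4 kcal/mol at PBE0-D3(BJ)/def2-TZVP, 34.9 kcal/mol at ωB97M-V/def2-TZVP, 35.5 kcal/mol at ωB97X-D/def2-TZVP and 30.6 kcal/mol at B3LYP-D3(BJ)/def2-TZVP.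

Does a surrounding polar medium move the barrier? Going from the gas phase to the SMD (solvation model based on density) continuum model of acetonitrile at B3LYP-D3(BJ)/def2-SVP, in electronic energy, raises the barrier, counted from the reactant at its lowest located minimum, by 2.2 kcal/mol.

One question remains: where does the step end? The path closes with a reaction energy in electronic energy with zero-point energy between the minima at the two ends of the path at B3LYP-D3(BJ)/def2-TZVP//B3LYP-D3(BJ)/def2-SVP in the gas phase that comes to -5.1 kcal/mol.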